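`CCC[N-:4]/[N+:2](C)=[N:8]/C.C[C:3]#[CH:5]`

Let us put on the board the ring of atoms in which the bonds change, N4, N2, N8, C5 and C3, and read them off the step as drawn: `CCC[N-:4]/[N+:2](C)=[N:8]/C.C[C:3]#[CH:5]>>CCC[N:4]1[N:2](C)[N:8](C)[CH:5]=[C:3]1C`. The step drawn here, read from left to right, is a 1,3-dipolar cycloaddition of an azimine to an alkyne. On the left, N4 carries the propyl group and a formal negative charge, N2 carries a methyl group and a formal positive charge, and N8, with a methyl group of its own, is doubly bonded to N2. The alkyne has a methyl group on C3 and a hydrogen on C5. On the right stands a five-membered ring without formal charges. N8-C5 forms, N4-C3 forms, N8-N2 drops to a single bond, and C5-C3 is drawn as a double bond. At the saddle point, the reacting atoms form a ring of five atoms.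

We have that saddle point and the minima on both sides as optimised at B3LYP-D3(BJ)/def2-SVP. Each other level on our board is a single point on those same structures. So what do we ask? How high is the barrier, what is the reaction energy, and by how much do these numbers differ from level to level?

Unless something else is named, an energy here is an electronic energy at B3LYP-D3(BJ)/def2-SVP in the gas phase and a barrier is counted from the separated molecules. The calculation gives a 15.5 kcal/mol barrier at B3LYP-D3(BJ)/def2-SVP in the gas phase, in electronic energy, above the separated molecules. For the whole step from left to right, we write down a -53.6 kcal/mol reaction energy at B3LYP-D3(BJ)/def2-SVP in the gas phase, in electronic energy, between the separate, relaxed molecules of the two sides.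

Now we take the other levels in the order of their names. We begin with the one that keeps the basis set of the geometry's level, PBE0-D3(BJ)/def2-SVP. Its single point yields a 14.4 kcal/mol barrier at PBE0-D3(BJ)/def2-SVP//B3LYP-D3(BJ)/def2-SVP in the gas phase, in electronic energy, above the separated molecules. Beside it we note a -61.4 kcal/mol reaction energy at PBE0-D3(BJ)/def2-SVP//B3LYP-D3(BJ)/def2-SVP in the gas phase, in electronic energy, between the separate, relaxed molecules of the two sides. With B3LYP-D3(BJ)/def2-SVP as the reference, PBE0-D3(BJ)/def2-SVP//B3LYP-D3(BJ)/def2-SVP gives a barrier, counted from the separated molecules, that is 1.1 kcal/mol lower, in electronic energy in the gas phase.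

Two names remain on the board, and they share a basis set with each other. We start with M06-2X/def2-TZVP. Here we have a 20.5 kcal/mol barrier at M06-2X/def2-TZVP//B3LYP-D3(BJ)/def2-SVP in the gas phase, in electronic energy, above the separated molecules. The two ends of the step are separated by a -50.9 kcal/mol reaction energy at M06-2X/def2-TZVP//B3LYP-D3(BJ)/def2-SVP in the gas phase, in electronic energy, between the separate, relaxed molecules of the two sides. With B3LYP-D3(BJ)/def2-SVP as the reference, M06-2X/def2-TZVP//B3LYP-D3(BJ)/def2-SVP gives a barrier, counted from the separated molecules, that is 5.0 kcal/mol higher, in electronic energy in the gas phase.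

One name remains on the board. On the same structures we read a 22.2 kcal/mol barrier at ωB97X-D/def2-TZVP//B3LYP-D3(BJ)/def2-SVP in the gas phase, in electronic energy, above the separated molecules. For the step as a whole we write a -52.3 kcal/mol reaction energy at ωB97X-D/def2-TZVP//B3LYP-D3(BJ)/def2-SVP in the gas phase, in electronic energy, between the separate, relaxed molecules of the two sides. With B3LYP-D3(BJ)/def2-SVP as the reference, ωB97X-D/def2-TZVP//B3LYP-D3(BJ)/def2-SVP gives a barrier, counted from the separated molecules, that is 6.7 kcal/mol higher, in electronic energy in the gas phase.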